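Which bonds must change in `COC(=O)C[N:2]=[N+:8]=[N-:3].Fc1cc(F)cc([C:9]#[N:5])c1>>COC(=O)C[n:2]1[n:8][n:3][n:5][c:9]1-c1cc(F)cc(F)c1`, and what barrier does this step carry in two kinds of calculation on one set of geometries? The step drawn here, read from left to right, is a 1,3-dipolar cycloaddition of an organic azide to a cyano group. Two bonds have to be made, N2-C9 and N3-N5. The multiple bonds N2-N8, N8-N3 and C9-N5 give way to ring bonds, and the drawing shows no bond breaking outright. The azide `COC(=O)C[N:2]=[N+:8]=[N-:3]` is methyl azidoacetate: a chain of three nitrogens, N2, N8 and N3, drawn with a formal positive charge on N8 and a formal negative charge on N3. N2 bears a methylene carbon, and that carbon bears the methyl ester group. The nitrile `[N:5]#[C:9]c1cc(F)cc(F)c1` is a benzene ring carrying the cyano group and two fluorine atoms, each fluorine meta to the cyano group. In that group C9 is bonded to the benzene ring and joined by a triple bond to N5, which bears nothing else. The substituted end of the azide, N2, is the atom that bonds to carbon C9, and the bare end, N3, is the atom that bonds to N5. The product `COC(=O)C[n:2]1[n:8][n:3][n:5][c:9]1-c1cc(F)cc(F)c1` holds a new five-membered ring of four nitrogens and one carbon, drawn with formal charges gone. N8, N3 and N5 are bare ring atoms, N2 carries the methylene arm of the ester and C9 the difluorophenyl ring. Gas phase, electronic energies, barriers from the separated molecules; the geometries come from B3LYP-D3(BJ)/def2-SVP. From B3LYP-D3(BJ)/def2-SVP to ωB97M-V/def2-TZVP this step's barrier goes from 18.2 kcal/mol to 23.8 kcal/mol: by +5.6 kcal/mol. The median move among 31 steps of its class computed alike is +5.5 kcal/mol; eight of ten of those steps lie between +4.8 kcal/mol and +8.6 kcal/mol: this step lies inside that span. For a next step computed alike, put the ωB97M-V/def2-TZVP barrier at the B3LYP-D3(BJ)/def2-SVP barrier plus the class's median, allowance 3.1 kcal/mol: the sum lay that near in eight of ten or more of the steps counted. This step's own barriers, 18.2 kcal/mol at B3LYP-D3(BJ)/def2-SVP and 23.8 kcal/mol at ωB97M-V/def2-TZVP, differ by 5.6 kcal/mol; counting the median in, the sum is 23.7 kcal/mol, the distance 0.1 kcal/mol: within the allowance. None of the 31 steps counted is this step.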